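Which bonds change in the step `CC(C)(C)[N:7]=[N+:2]=[N-:1].FC(F)(F)[C:8]#[CH:6]>>CC(C)(C)[n:7]1[n:2][n:1][cH:6][c:8]1C(F)(F)F`, and how high is its barrier? The azide `CC(C)(C)[N:7]=[N+:2]=[N-:1]` carries a tert-butyl group on N7, and the alkyne `[CH:6]#[C:8]C(F)(F)F` carries a trifluoromethyl group on C8 and one hydrogen on C6. The step drawn here, read from left to right, is a 1,3-dipolar cycloaddition of an azide to an alkyne.

The azide is a chain of three nitrogens. N7 bears the tert-butyl group, N2 in the middle of the chain carries a formal positive charge, and N1 at the terminus carries a formal negative charge. N2-N1 is drawn as a double bond. The alkyne joins its two carbons by the triple bond C8-C6. These two carbons differ in what they bear, and the two ends of the azide chain differ as well, so the drawn reaction pairs particular ends with each other: N7, with the tert-butyl group, meets C8, with the trifluoromethyl group, and N1 meets C6, with the hydrogen.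

Two new bonds connect the two molecules. N7-C8 forms between the nitrogen that bears the tert-butyl group and the carbon that bears the trifluoromethyl group. N1-C6 forms between the terminal nitrogen and the carbon that bears the hydrogen. C8-C6, a triple bond on the left of the arrow, is a bond of the ring on the right. Every atom of both molecules stays in the one product. That product is a triazole, a five-membered ring of three nitrogens and two carbons with no formal charge on any atom: the tert-butyl group stands on a ring nitrogen, the trifluoromethyl group on the neighbouring ring carbon, and the other ring carbon bears the hydrogen.

Both barriers count from the separated molecules, at B3LYP-D3(BJ)/def2-SVP, with geometries and harmonic frequencies of that level, as ideal gases at 298.15 K and 1 atm each; in this class two molecules meet at the saddle point. Added here are the changes in zero-point energy and thermal enthalpy and the entropy term, which is minus the temperature times the change in entropy. In electronic energy 9.7 kcal/mol, in free energy 23.1 kcal/mol: this reaction's correction comes to +13.4 kcal/mol. Two molecules become one unit at the saddle point, so free motion turns into vibration: the entropy term alone comes to +12.8 kcal/mol. 132 reactions counted for the class: a median correction of +12.4 kcal/mol, four in five between +11.5 kcal/mol and +14.1 kcal/mol; here it lies inside that range. For a further reaction of the class: its electronic barrier plus 12.4 kcal/mol, margin 1.7 kcal/mol: enough in at least four of five counted reactions. Here: 9.7 kcal/mol plus 12.4 kcal/mol makes 22.1 kcal/mol, against 23.1 kcal/mol computed: 1.0 kcal/mol apart, inside the margin.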